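In `[CH:1]#[N+:9][CH2-:4].CS[CH:8]=[CH2:7]>>CS[C@@H:8]1[CH2:4][N:9]=[CH:1][CH2:7]1`, C1-C7 and C4-C8 have to be made and no bond has to be broken outright: what is the barrier of this step in two calculations on one set of geometries, and what does that say for a next step of its class?

As drawn, from left to right, this step is a 1,3-dipolar cycloaddition of a nitrile ylide to an alkene.

One reactant, `[CH:1]#[N+:9][CH2-:4]`, is the nitrile ylide, a chain of three heavy atoms: C1, N9 and C4. C1 carries one hydrogen and is joined to N9 by a triple bond. N9 carries the formal positive charge and has a single bond to C4. C4 is a methylene carbon and carries the formal negative charge. The other reactant, `CS[CH:8]=[CH2:7]`, is methyl vinyl sulfide, in which C7 and C8 are joined by a double bond. C7 is the terminal carbon, with two hydrogens. C8 carries one hydrogen and a sulfur atom, and that sulfur carries a methyl group.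

The two end carbons of the ylide are the atoms that react, and each goes to a different carbon of the alkene. C1 bonds to C7, the carbon with no substituent, and C4 bonds to C8, the carbon with the sulfur. C7-C8 drops to a single bond.

The product, `CS[C@@H:8]1[CH2:4][N:9]=[CH:1][CH2:7]1`, is a neutral five-membered ring of C1, N9, C4, C8 and C7, closed by the two new bonds. N9 is now joined to C1 by a double bond, and C1 keeps its hydrogen. C4 and C7 are methylene carbons of the ring, and C8 is a stereocentre bearing one hydrogen and the methylthio group.

Gas phase, electronic energies, barriers from the separated molecules; the geometries come from B3LYP-D3(BJ)/def2-SVP.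

The barrier of this step: 13.6 kcal/mol at B3LYP/def2-SVP; 7.3 kcal/mol at B3LYP-D3(BJ)/def2-SVP; the move, -6.3 kcal/mol.

In its class, 102 steps computed alike, the same change comes to -7.1 kcal/mol in the median and to between -8.1 kcal/mol and -6.3 kcal/mol in eight of ten: this step lies at the upper edge of that span.

For a next step of this class computed alike: add the class's median to the barrier at B3LYP/def2-SVP and allow for 1.0 kcal/mol: so near the sum came to the barrier at B3LYP-D3(BJ)/def2-SVP in eight of ten or more of these steps.

On this step itself 13.6 kcal/mol with the median added gives 6.5 kcal/mol, 0.8 kcal/mol from the 7.3 kcal/mol at B3LYP-D3(BJ)/def2-SVP: within that allowance.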